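The bonds to be made in `[CH:5]#[N+:3][CH2-:4].COC(=O)OC[C:8]#[CH:7]>>COC(=O)OC[C:8]1=[CH:7][CH2:4][N:3]=[CH:5]1` are C5-C8 and C4-C7. As drawn, from left to right, this step is a 1,3-dipolar cycloaddition of a nitrile ylide to an alkyne. The nitrile ylide has three heavy atoms in a row: C5, a terminal carbon with one hydrogen, stands in a triple bond to N3, which bears the formal positive charge, and N3 is singly bonded to C4, a methylene carbon with the formal negative charge. The alkyne is a terminal one: C7 carries one hydrogen, and C8 carries a methylene group whose oxygen links it to a methyl carbonate group. C5 of the ylide meets C8, the substituted alkyne carbon, and C4 meets C7, the carbon bearing hydrogen. The product holds a new five-membered ring with one nitrogen. In it C8-C7 is a double bond where the alkyne had a triple bond, and a second double bond joins N3 to C5. C4 stands as a ring methylene between N3 and C7, C8 bears the carbonate side chain, and the formal charges are gone. Both barriers are electronic energies in the gas phase, counted from the separated molecules, on geometries from B3LYP-D3(BJ)/def2-SVP. Between B3LYP-D3(BJ)/def2-SVP and ωB97M-V/def2-TZVP this step's barrier moves by +2.2 kcal/mol: from 3.6 kcal/mol to 5.8 kcal/mol. In its class, 143 steps computed alike, the same change comes to +2.8 kcal/mol in the median and to between +2.2 kcal/mol and +3.5 kcal/mol in eight of ten: this step lies at the lower edge of that span. Take the barrier at B3LYP-D3(BJ)/def2-SVP of a next step computed alike and add the median of its class; the barrier at ωB97M-V/def2-TZVP should lie within 0.7 kcal/mol of that: eight of ten or more of the counted steps lay inside. For this step the sum of 3.6 kcal/mol and the median is 6.4 kcal/mol; the barrier at ωB97M-V/def2-TZVP is 5.8 kcal/mol, 0.6 kcal/mol away, within the allowance; without the median the distance is 2.2 kcal/mol. This step belongs to the 143 steps counted.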